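A: Start at the reactant end, with the step as drawn: `O=CC=C=[CH:1][CH:4]=[O:7]>>[O+:7]#[C-:4].O=CC=C=[CH2:1]`. In `O=CC=C=[CH:1][CH:4]=[O:7]`, C1 is the end carbon of a chain of cumulated double bonds. It carries one hydrogen and an aldehyde group, and that group is C4 with H4 and O7. A second aldehyde group stands at the far end of the chain.

B: And on the other side of the arrow?

A: Two molecules. One is `[C-:4]#[O+:7]`, carbon monoxide, made of C4 and O7. The other is `[CH2:1]=C=CC=O`, in which C1 now holds two hydrogens. Reading the two sides against each other, C4-C1 breaks, C4-H4 breaks and C1-H4 forms, while C4-O7 rises to a triple bond. H4 passes from C4 to C1.

B: What about the far aldehyde group and the rest of the chain?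

A: They are drawn the same on both sides, and the calculation has none of their bonds among those that change.

B: Then three things are open. How high is the pass? Where on the path does the transition state lie? And does H4 cross while C4-C1 still holds, or do the bonds go one after the other?

A: Let us walk along the path. The level is B3LYP-D3(BJ)/def2-SVP in the gas phase and the energies are given in electronic energy, unless something else is named; a barrier is counted from the minimum at the reactant end of the path. Bond orders are Wiberg bond orders in the IAO basis.

B: What do we look at on the way up?

A: At the transition state, C1, C4 and H4 form a ring of three atoms, and C4-O7 stands outside it. Take the three bonds of that ring in turn. 49% into the stretch of the path in which the bonds change, the electronic energy at B3LYP-D3(BJ)/def2-SVP in the gas phase stands at 74.5 kcal/mol above the minimum at the reactant end of the path; C1-H4 is 1.89 Å long (bond order 0.05), C4-H4 is 1.09 Å long (0.85), C4-C1 is 2.25 Å long (0.43).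

B: Is that the crest?

A: The transition state lies at 49% of the stretch of the path in which the bonds change. The climb to it comes out as a 74.5 kcal/mol barrier in electronic energy above the minimum at the reactant end of the path at B3LYP-D3(BJ)/def2-SVP in the gas phase. Beside it stands a 76.2 kcal/mol barrier in electronic energy above the minimum at the reactant end of the path at ωB97M-V/def2-TZVP//B3LYP-D3(BJ)/def2-SVP in the gas phase.

B: Early or late, then?

A: Judged by how far the bond changes have come, the transition state is early.

B: Now the sequence. Do the bonds go together?

A: Along the path the bonds change in one stage. Within that stage, along the path C1-H4 lags behind C4-C1, and along the path C4-H4 lags behind C4-C1.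

B: Can you put places on that?

A: Yes, one for each bond: C4-C1 is half changed at 40% of the stretch of the path in which the bonds change; C1-H4 is half changed at 64% of that stretch; C4-H4 is half changed at 63% of that stretch.

B: Where do we look next?

A: Past the crest, at the same three bonds, with H4 between its two carbons and C4 at its distance from C1. 76% into the stretch of the path in which the bonds change, the electronic energy at B3LYP-D3(BJ)/def2-SVP in the gas phase stands at 27.3 kcal/mol above the minimum at the reactant end of the path; C1-H4 is 1.10 Å long (bond order 0.75), C4-H4 is 1.55 Å long (0.16), C4-C1 is 2.42 Å long (0.13). The point at 76% of that stretch is not the path's end: its energy stands 21.8 kcal/mol above the minimum at the product end of the path. Last comes a reaction energy in electronic energy between the minima at the two ends of the path at B3LYP-D3(BJ)/def2-SVP in the gas phase that comes to 5.5 kcal/mol. With the geometries unchanged, a better level, ωB97M-V/def2-TZVP, gives this step a reaction energy of -1.9 kcal/mol.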